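`C[C:6](=O)[O:8][CH:7](C)[NH2:4]`

Four atoms make the ring I have to follow at the saddle point: N4, C7, O8 and C6. Let me read them off the starting molecule, `C[C:6](=O)[O:8][CH:7](C)[NH2:4]`. O8 is the ester oxygen. It ties the acetyl carbon C6 to the carbon C7. C7 also carries a methyl group, a hydrogen and the amino nitrogen N4. The chain N4, C7, O8, C6 is already there, and only the contact between its two ends is missing.

Now the products: `C[CH:7]=[O:8]` and `C[C:6](=O)[NH2:4]`. The nitrogen ends up on the acetyl carbon, so C6-N4 forms. The acetyl group leaves its oxygen, so C6-O8 breaks. The nitrogen leaves its old carbon, so C7-N4 breaks. What remains between C7 and O8 is drawn as a carbonyl group, so C7-O8 rises to a double bond. That makes four bonds changing in one step. I commit to that reading: `C[C:6](=O)[O:8][CH:7](C)[NH2:4]>>C[CH:7]=[O:8].C[C:6](=O)[NH2:4]`.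

The saddle point and the minima on both sides of it were optimised at B3LYP-D3(BJ)/def2-SVP. The other two levels are single points on those geometries. Before any energy I fix the convention: what follows is electronic energy at B3LYP-D3(BJ)/def2-SVP in the gas phase wherever nothing else is named, with each barrier counted from the minimum at the reactant end of the path.

What is open? How much does the barrier move when I leave the level of the geometries? Which way does it go at each of the other two levels? How high is it in the end?

I take the shifts before the barriers themselves. For the next level in line, the calculation finds that going from B3LYP-D3(BJ)/def2-SVP to M06-2X/def2-TZVP//B3LYP-D3(BJ)/def2-SVP, in electronic energy in the gas phase, raises the barrier, counted from the minimum at the reactant end of the path, by 3.4 kcal/mol. Then the third level, where the calculation finds that going from B3LYP-D3(BJ)/def2-SVP to ωB97M-V/def2-TZVP//B3LYP-D3(BJ)/def2-SVP, in electronic energy in the gas phase, raises the barrier, counted from the minimum at the reactant end of the path, by 1.6 kcal/mol.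

Now the heights themselves, in the same order of levels. The calculation gives a barrier in electronic energy above the minimum at the reactant end of the path at B3LYP-D3(BJ)/def2-SVP in the gas phase that comes to 47.2 kcal/mol. Next it gives a barrier in electronic energy above the minimum at the reactant end of the path at M06-2X/def2-TZVP//B3LYP-D3(BJ)/def2-SVP in the gas phase that comes to 50.7 kcal/mol. For the third level it gives a barrier in electronic energy above the minimum at the reactant end of the path at ωB97M-V/def2-TZVP//B3LYP-D3(BJ)/def2-SVP in the gas phase that comes to 48.9 kcal/mol.

One question remains. Where do the products lie against the starting molecule? At the level of the geometries the calculation gives a reaction energy of 6.4 kcal/mol in electronic energy between the minima at the two ends of the path at B3LYP-D3(BJ)/def2-SVP in the gas phase. Next comes a reaction energy of 10.3 kcal/mol in electronic energy between the minima at the two ends of the path at M06-2X/def2-TZVP//B3LYP-D3(BJ)/def2-SVP in the gas phase. Then the calculation gives a reaction energy of 8.8 kcal/mol in electronic energy between the minima at the two ends of the path at ωB97M-V/def2-TZVP//B3LYP-D3(BJ)/def2-SVP in the gas phase.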